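Take the structures first, and read off what sits on and next to the atoms that react: `N#C[C:6]([CH:4]=[CH2:5])=[CH2:1].CN1C(=O)[CH:2]=[CH:8]C1=O>>CN1C(=O)[C@H:2]2[CH2:5][CH:4]=[C:6](C#N)[CH2:1][C@H:8]2C1=O`. As drawn, from left to right, this step is a Diels-Alder reaction.

What do you see in the first molecule? You see a chain of four carbons, C1, C6, C4 and C5, with double bonds at C6-C1 and C5-C4 and a single bond between C6 and C4. A cyano group sits on C6, and it is the one substituent on that chain. C4 carries one hydrogen, and C1 and C5 are methylene ends. So the two ends of this chain differ in their neighbours: C1 is joined to the carbon with the cyano group, and C5 is joined to the carbon with the hydrogen.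

And the second molecule? It is a five-membered imide ring. Its nitrogen bears a methyl group and stands between two carbonyl carbons, and the remaining two ring atoms are C2 and C8, joined by a double bond. Each of these two bears one hydrogen and one carbonyl carbon, so as drawn you cannot tell them apart by their groups.

Which bonds change? Two bonds form, C5-C2 and C1-C8. C5-C4, C6-C1 and C2-C8 each drop to a single bond, and C4-C6 rises to a double bond. At the saddle point the reacting atoms form a ring of six atoms, and the transition state is endo.

What is new in the product? A six-membered carbon ring now shares the C2-C8 bond with the imide ring, and its one double bond, C4-C6, carries the cyano group on C6.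

Gas phase, electronic energies, barriers from the separated molecules; the geometries come from B3LYP-D3(BJ)/def2-SVP. From B3LYP/def2-SVP to B3LYP-D3(BJ)/def2-SVP this step's barrier goes from 17.2 kcal/mol to 4.5 kcal/mol: by -12.7 kcal/mol. In its class, 3,831 steps computed alike, the same change comes to -10.5 kcal/mol in the median and to between -12.3 kcal/mol and -9.0 kcal/mol in eight of ten: this step lies under the lower end of that span. In eight of ten or more of these steps the class's median, added to the barrier at B3LYP/def2-SVP, gave the barrier at B3LYP-D3(BJ)/def2-SVP to within 1.8 kcal/mol: on a next step of the class computed alike allow for that much. For this step the sum is 6.7 kcal/mol and the barrier at B3LYP-D3(BJ)/def2-SVP 4.5 kcal/mol: 2.2 kcal/mol apart, outside the allowance.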